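On the left of the drawing, one ring carbon carries both a trifluoromethyl group and a benzene ring with an acetyl group para to that carbon: `CC(=O)c1ccc([C@:6]2(C(F)(F)F)[CH2:1][C:2](=O)[O:8]2)cc1>>CC(=O)c1ccc([C:6](C(F)(F)F)=[CH2:1])cc1.O=[C:2]=[O:8]`.

As drawn, from left to right, this step is a loss of carbon dioxide from a beta-lactone ([2+2] cycloreversion to an alkene).

The four-membered ring of the reactant runs from C6 to C1, on to C2, on to O8 and back to C6. C6 has four different neighbours: the carbon of the trifluoromethyl group, the benzene ring, the ring methylene C1 and the ring oxygen O8. It is the one stereocentre of the molecule. C1 is a plain methylene group, with two hydrogens beside its two ring bonds. C2 is the carbonyl carbon of the ring, with a double bond to an oxygen outside the ring, which carries no label, and a single bond to O8. O8 links C2 to C6 and bears nothing else. The ring therefore holds an ester group, with C6 on its single-bonded oxygen. The acetyl group, the benzene ring and the trifluoromethyl group are drawn unchanged on both sides, and no hydrogen changes place.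

Two bonds on opposite sides of the ring break: C1-C2 and C6-O8. The remaining two ring bonds stay: C1-C6 rises to a double bond, and O8-C2 rises to a double bond. The ring is gone, and two molecules stand in its place. C6 now bears the trifluoromethyl group and the benzene ring at one end of an alkene, with C1 as its methylene end, and the stereocentre is lost. C2 now bears two double bonds to oxygen, in carbon dioxide.

Counted from the reactant at its lowest located minimum: electronic energies, gas phase, geometries from B3LYP-D3(BJ)/def2-SVP throughout.

This step's barrier is 39.5 kcal/mol at B3LYP/def2-SVP and 38.5 kcal/mol at B3LYP-D3(BJ)/def2-SVP: it moves by -1.0 kcal/mol.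

The class's own record, 166 steps computed alike: a median move of -0.8 kcal/mol, eight of ten from -1.3 kcal/mol to -0.5 kcal/mol: this step lies inside that span.

A next step of this class computed alike: its barrier at B3LYP/def2-SVP plus the class's median, give or take 0.5 kcal/mol, is what to expect at B3LYP-D3(BJ)/def2-SVP: it held in eight of ten or more of these steps.

For this step too the sum came within the allowance: 38.7 kcal/mol, 0.2 kcal/mol from its barrier at B3LYP-D3(BJ)/def2-SVP. B3LYP-D3(BJ)/def2-SVP puts this step's barrier too low: on the same geometries ωB97M-V/def2-TZVP gives 46.6 kcal/mol.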